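In the diene `[CH2:8]=[CH:2][C:3](=[CH2:1])S(C)(=O)=O` a methylsulfonyl group sits on C3, an inner carbon of the four-carbon chain that runs from the methylene end C1 through C3 and C2 to the methylene end C8. In the alkene `[CH2:7]=[CH:9][N+](=O)[O-]` a nitro group sits on C9, next to the methylene end C7. The product `CS(=O)(=O)[C:3]1=[CH:2][CH2:8][C@H:9]([N+](=O)[O-])[CH2:7][CH2:1]1` is a six-membered carbocycle. To reach it, C8-C9 forms and C1-C7 forms. In the drawn structures C2-C3 rises to a double bond, while C8-C2, C3-C1 and C9-C7 each drop to a single bond. The nitro-bearing carbon thus ends up opposite the sulfonyl-bearing carbon in the ring. At the saddle point the reacting atoms form a ring of six, in the endo shape.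

The forecaster reasoned that two acceptor groups, one on each partner, should leave the pair electronically mismatched. It thought that the nitro group would nevertheless keep the alkene very reactive, and that the diene could reach the shape needed for ring closure easily. The forecaster concluded that the barrier should lie where activated but mismatched cycloadditions of this type lie. For the reaction energy the forecaster argued that trading two pi bonds for two sigma bonds should release much energy, and that the substituents would alter this amount only slightly.

For the energies, the level is ωB97M-V/def2-TZVP//B3LYP-D3(BJ)/def2-SVP in the gas phase and the energies are given in electronic energy, unless something else is named; a barrier is counted from the separated molecules. The calculation gives a barrier of 13.7 kcal/mol in electronic energy above the separated molecules at ωB97M-V/def2-TZVP//B3LYP-D3(BJ)/def2-SVP in the gas phase. On the height of this climb, the blind forecast of 16.0 kcal/mol for the barrier in electronic energy above the separated molecules at ωB97M-V/def2-TZVP//B3LYP-D3(BJ)/def2-SVP in the gas phase lies 2.3 kcal/mol over the calculated value. The blind forecast of -41.0 kcal/mol for the reaction energy in electronic energy between the separate, relaxed molecules of the two sides at ωB97M-V/def2-TZVP//B3LYP-D3(BJ)/def2-SVP in the gas phase lies 13.4 kcal/mol over the calculated value.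

The same saddle point can be quoted in other kinds of energy. With the vibrational ground level included, the result is a barrier of 15.5 kcal/mol in electronic energy with zero-point energy above the separated molecules at ωB97M-V/def2-TZVP//B3LYP-D3(BJ)/def2-SVP in the gas phase. The enthalpy of activation is the enthalpy of the saddle point minus that of the reactants, thermal terms included. Here it appears as a barrier of 14.7 kcal/mol in enthalpy above the separated molecules at ωB97M-V/def2-TZVP//B3LYP-D3(BJ)/def2-SVP in the gas phase. Next comes a barrier of 28.6 kcal/mol in free energy (harmonic, 1 atm) above the separated molecules at ωB97M-V/def2-TZVP//B3LYP-D3(BJ)/def2-SVP in the gas phase. Another treatment of the low modes yields a barrier of 29.4 kcal/mol in free energy (low modes after Grimme, 1 atm) above the separated molecules at ωB97M-V/def2-TZVP//B3LYP-D3(BJ)/def2-SVP in the gas phase. A change of standard state leads to a barrier of 27.5 kcal/mol in free energy (low modes after Grimme, 1 M) above the separated molecules at ωB97M-V/def2-TZVP//B3LYP-D3(BJ)/def2-SVP in the gas phase.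

The level of theory is the next thing to vary: on the geometries optimised at B3LYP-D3(BJ)/def2-SVP, the saddle point's and those of the minima on both sides, the barrier in electronic energy above the separated molecules in the gas phase comes to 6.5 kcal/mol at B3LYP-D3(BJ)/def2-SVP, 12.6 kcal/mol at M06-2X/def2-TZVP, 5.1 kcal/mol at PBE0-D3(BJ)/def2-SVP, 11.3 kcal/mol at ωB97X-D/def2-SVP and 13.7 kcal/mol at ωB97M-V/def2-TZVP. Measured against the geometry's own level, going from B3LYP-D3(BJ)/def2-SVP to M06-2X/def2-TZVP//B3LYP-D3(BJ)/def2-SVP, in electronic energy in the gas phase, raises the barrier, counted from the separated molecules, by 6.1 kcal/mol. Likewise, going from B3LYP-D3(BJ)/def2-SVP to ωB97X-D/def2-SVP//B3LYP-D3(BJ)/def2-SVP, in electronic energy in the gas phase, raises the barrier, counted from the separated molecules, by 4.7 kcal/mol, and going from B3LYP-D3(BJ)/def2-SVP to PBE0-D3(BJ)/def2-SVP//B3LYP-D3(BJ)/def2-SVP, in electronic energy in the gas phase, lowers the barrier, counted from the separated molecules, by 1.4 kcal/mol. The medium comes at the end. For the one model of acetonitrile, going from the gas phase to a conductor-like polarizable continuum model of acetonitrile at B3LYP-D3(BJ)/def2-SVP, in electronic energy, moves the barrier, counted from the separated molecules, by 0.1 kcal/mol, which counts as about the same. For the other, going from the gas phase to the SMD (solvation model based on density) continuum model of acetonitrile at B3LYP-D3(BJ)/def2-SVP, in electronic energy, lowers the barrier, counted from the separated molecules, by 1.3 kcal/mol. As for toluene, going from the gas phase to the SMD (solvation model based on density) continuum model of toluene at B3LYP-D3(BJ)/def2-SVP, in electronic energy, moves the barrier, counted from the separated molecules, by 0.3 kcal/mol, which counts as about the same.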